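Which groups sit on or next to the reacting atoms? The reaction as drawn is `C[Si](C)(C)[N:1]=[N+:5]=[N-:4].CC[C:6]#[CH:2]>>CC[c:6]1[n:4][n:5][n:1]([Si](C)(C)C)[cH:2]1`. In the azide, a trimethylsilyl group stands on N1, at one end of the chain N1, N5, N4, and the other end, N4, bears no group. Formal charges stand on the chain: plus on N5, minus on N4. In the alkyne, an ethyl group stands on C6 and a hydrogen on C2.

As drawn, from left to right, this step is a 1,3-dipolar cycloaddition of an azide to an alkyne.

Which atoms become joined? N1-C2 forms and N4-C6 forms. The two ends of the azide chain thus close onto the two ends of the triple bond.

What is new in the product `CC[c:6]1[cH:2][n:1]([Si](C)(C)C)[n:5][n:4]1`? It is a ring of five atoms with no formal charge. The double bonds N1-N5 and N5-N4 and the triple bond C2-C6 now stand in that ring as ring bonds. N1 bears silicon and C2; C2 keeps its hydrogen, and C6 bears the ethyl group and N4.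

Both barriers count from the separated molecules, at B3LYP-D3(BJ)/def2-SVP in the gas phase, with geometries and harmonic frequencies of that level; in this class two molecules meet at the saddle point. To the electronic barrier is added the change in zero-point energy, the energy that a molecule's vibrations keep even at absolute zero. +0.6 kcal/mol: that is the correction of this step, whose barrier is 17.2 kcal/mol in electronic energy and 17.8 kcal/mol with zero-point energy. The class is counted over 177 steps: their median correction is +0.7 kcal/mol, and four in five of them fall between +0.5 kcal/mol and +0.9 kcal/mol; the step told here lies inside that range. On a further step of the class add 0.7 kcal/mol to the electronic barrier and keep a margin of 0.2 kcal/mol: that held in at least four of five counted steps. Applied here the rule yields 17.9 kcal/mol, the calculation 17.8 kcal/mol; that leaves 0.1 kcal/mol, which is inside the margin.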